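`O=c1c2cc(c(OC)cc2[c:5]([n:9][nH]1)[N:2]1[CH2:7][CH2:3][CH:6]([CH2:8][CH2:4]1)[O:1]C(=O)NCC)OC`

Flanking the moving part are a carbamate and a fused ring system: O1 on C6 carries the ethyl carbamate, and N2 carries C5, a carbon of the fused bicyclic ring, with N9 bonded beside it and methoxy groups out on the benzene part.

Here is the molecule: `O=c1c2cc(c(OC)cc2[c:5]([n:9][nH]1)[N:2]1[CH2:7][CH2:3][CH:6]([CH2:8][CH2:4]1)[O:1]C(=O)NCC)OC`

The saturated ring runs C3-C7-N2-C4-C8-C6, with C6 bonded back to C3, and N2 and C6 sit opposite each other. The step is a piperidine ring moving out of its chair. Keep N2 in view, flanked by C4 and C7, and C6, flanked by C3 and C8. The chair is the one in which O1 on C6 is axial; the path starts from this chair, which need not be the lower one. The ring begins as a chair and finishes as a twist-boat. The neural network potential OrbMol v2 supplied both energies and geometries.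

The forecaster started from the familiar cost of a saturated ring leaving its chair, picturing a half-chair-like passage with several eclipsed bonds and a shallow twist-boat intermediate some way above the chair. The forecaster then reasoned that O1 on C6 began axial and carried a little strain from contacts with axial hydrogens across the ring, which the twist-boat would relieve, trimming both the barrier and the end point. The forecaster also allowed that polar repulsion between the carbon–oxygen bond and the nitrogen lone pair could shift a little along the way. Next, the forecaster judged that the lone pair on N2 conjugated into the electron-poor fused ring at C5, beside N9, leaving N2 flattened and the torsions around it softer, as a nitrogen carries fewer eclipsing partners than a methylene. In the forecaster's view, that took the barrier down further. The forecaster added that a hydrogen of the fused ring crowded the C4 and C7 methylenes and forced the aryl group to turn, a contact a twist-boat might ease. Summing these, the forecaster placed both the barrier and the end point somewhat below the plain-ring baseline.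

The potential was built to copy ωB97M-V with def2-TZVPD. Now the calculation, geometry first, with an eye on N2 and on the ring as a whole. The ring's puckering amplitude goes from 0.54 Å in the chair to 0.55 Å in the transition state and to 0.77 Å in the twist-boat. At the saddle point the angle sum at N2 comes to 348°; it is about 345° in the chair and about 340° in the twist-boat. At the transition state the departure from flat about N2-C5 comes to about 55°.

Energies are gas-phase electronic energy, counted from the starting minimum, save where noted. The step carries an 11.3 kcal/mol barrier in electronic energy. The path began from a single starting conformer. The free energy view gives a free energy barrier of 11.3 kcal/mol at 298 K (low modes treated after Grimme). Counted from the start, the final form is 5.6 kcal/mol higher in electronic energy. In free energy at 298 K, the end minus the start is 5.2 kcal/mol. The twist-boat is held by a barrier of 5.7 kcal/mol in electronic energy for the way back. The step stops before the other chair, which was left out. Now for the verdicts on the forecast. The forecast of 9.6 kcal/mol for the barrier in electronic energy lay 1.7 kcal/mol too low; the guess for the end minus the start in electronic energy, 4.7 kcal/mol, turned out 0.9 kcal/mol too low.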